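Let us put the reactant on the board, `C[C:8](O)([O:9][CH:7]=[O:6])[NH2:4]`, and read what sits where. C8 is the crowded corner of the drawing in the plain sense of the count: it carries a methyl group, a hydroxyl group, the amino nitrogen N4 and the ester oxygen O9. O9 leads on to the formyl carbon C7, and C7 bears the carbonyl oxygen O6. N4 holds the hydrogen H4. The products are `[H]/[N:4]=[C:8](/C)O` and `[OH:6][CH:7]=[O:9]`.

Going from one side to the other, the N4-H4 bond breaks, the C8-O9 bond breaks, and the O6-H4 bond forms. In the drawings C8-N4 and C7-O9 each rise to a double bond, and C7-O6 drops to a single bond. If we walk round H4, N4, C8, O9, C7 and O6 we count six atoms, so the transition state is a ring of six.

What would one expect with only this on the board? The forecaster reasoned that the lone pair on N4 pushes toward C8 as O9 departs. It reasoned that the departing formate group spreads its growing negative charge over the carbonyl. The forecaster argued that H4 becomes acidic enough to be handed over only once nitrogen has taken on iminium-like character. The carbon-oxygen cleavage was therefore expected to come before the loss of the proton from nitrogen. The forecaster pictured all of this as one continuous event and expected no discrete intermediate. It judged reactant and products to be alike in energy, so the saddle point should sit in the middle of the path. For the height of the climb it guessed from what cyclic eliminations of this ring size would usually ask.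

Now we walk the path. Two conventions before any number goes on the board: barriers are counted from the minimum at the reactant end of the path; unless something else is named they are given in electronic energy, in the gas phase, at B3LYP-D3(BJ)/def2-SVP; and by bond order is meant the Wiberg bond order in the IAO basis.

We stop where the ring is in the middle of its business and look at all three bonds at once, the leaving oxygen and the two partners of H4: at 51% of the stretch of the path in which the bonds change the electronic energy at B3LYP-D3(BJ)/def2-SVP in the gas phase is 8.8 kcal/mol above the minimum at the reactant end of the path, with O6-H4 at 1.67 Å (bond order 0.14), N4-H4 at 1.06 Å (0.75), C8-O9 at 2.08 Å (0.28).

Where is the top? The calculation says that the transition state lies at 64% of the stretch of the path in which the bonds change. Its height comes out as a 9.3 kcal/mol barrier in electronic energy above the minimum at the reactant end of the path at B3LYP-D3(BJ)/def2-SVP in the gas phase. Beside it, on the same geometries, the calculation gives a 13.3 kcal/mol barrier in electronic energy above the minimum at the reactant end of the path at ωB97M-V/def2-TZVP//B3LYP-D3(BJ)/def2-SVP in the gas phase. On the height: the blind forecast of 30.0 kcal/mol for the barrier in electronic energy above the minimum at the reactant end of the path at B3LYP-D3(BJ)/def2-SVP in the gas phase came out 20.7 kcal/mol too high.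

On the location of the saddle point: the blind forecast that the transition state would be central holds: judged by how far the bond changes have come, the transition state is central.

Which bond moves when? For the leaving group the calculation says that C8-O9 is half changed at 37% of the stretch of the path in which the bonds change. For the proton on nitrogen, N4-H4 is half changed at 78% of that stretch. On the sequence: the blind forecast that C8-O9 would change before N4-H4 along the path holds: along the path N4-H4 lags behind C8-O9.

On the form of the path as a whole: the forecast that the path would run in one stage holds: the path runs in one stage.

What remains is to look at the product end, and there the thing to watch is H4 and its two neighbours, with O9 already off to one side: at 98% of the stretch of the path in which the bonds change the electronic energy at B3LYP-D3(BJ)/def2-SVP in the gas phase is 1.4 kcal/mol above the minimum at the reactant end of the path, with O6-H4 at 1.04 Å (bond order 0.63), N4-H4 at 1.52 Å (0.24), C8-O9 at 2.46 Å (0.03).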